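`N#Cc1ccc([C:6]2=[CH:7][CH2:2][S:1][CH:4]=[CH:5]2)cc1`

Does S1-C2 have to break in `N#Cc1ccc([C:6]2=[CH:7][CH2:2][S:1][CH:4]=[CH:5]2)cc1>>N#Cc1ccc(/[C:6]([CH:7]=[CH2:2])=[CH:5]/[CH:4]=[S:1])cc1`, and which bonds have to be made? The step drawn here, read from left to right, is a six-electron ring opening of a 2H-thiopyran, in which the bond from sulfur to the saturated ring carbon breaks, to an open-chain thiocarbonyl compound with a cis middle double bond.

What are the two molecules? The reactant `N#Cc1ccc(C2=CCSC=C2)cc1` is a six-membered ring of one sulfur atom and five carbon atoms, with a para-cyanophenyl group as its one substituent. The product `C=C/C(=C\C=S)c1ccc(C#N)cc1` has that ring opened to a chain of the same six atoms, with the sulfur atom at one end and a methylene group at the other.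

Which bond is gone? S1-C2 breaks, and it is the one bond lost outright. No pair of atoms that stood apart in the ring becomes bonded: S1 and C2 become the two ends of the chain.

What becomes of the double bonds? C7-C6 drops to a single bond, and C5-C4 drops to a single bond. C2-C7 rises to a double bond, C6-C5 rises to a double bond, and S1-C4 rises to a double bond, the thiocarbonyl group of the product.

What sits at the reacting atoms? C6 bears the para-cyanophenyl group. C2 carries two hydrogens. C7, C5 and C4 carry one hydrogen each, and S1 carries none.

Energies, geometries and harmonic frequencies alike come from B3LYP-D3(BJ)/def2-SVP, gas phase; in this class one molecule becomes another; both reaction energies are differences between the reactant and the product, each at its lowest located minimum, product side less reactant side; 298.15 K, every species an ideal gas at 1 atm. For this step the calculation gives a reaction energy of 15.3 kcal/mol in electronic energy and of 13.1 kcal/mol in free energy: its correction is -2.2 kcal/mol. The entropy term alone comes to -1.9 kcal/mol: as many molecules leave as entered, and what changes is mostly vibration; zero-point energy and thermal enthalpy make up the other -0.3 kcal/mol of the correction.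

Leaving the class aside and counting all 14,077 computed steps in which one molecule becomes another, none larger than 26 non-hydrogen atoms, around a median of 0.0 kcal/mol, four in five of the corrections lie from -1.7 kcal/mol to +2.8 kcal/mol; for a step whose class is not counted, that gives: the electronic reaction energy as it stands, margin 2.8 kcal/mol. For the 290 steps counted in this class alone the correction has a median of -2.8 kcal/mol and spans -3.5 kcal/mol to -2.0 kcal/mol in four cases of five; this step lies inside that range. On a further step of the class the estimate of the reaction energy in free energy is its electronic reaction energy less 2.8 kcal/mol, give or take 0.8 kcal/mol (how far that range reaches from its median); neither margin says how accurate a reaction energy is at this level: each measures the spread of the correction.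

This step by the coarser rule: 15.3 kcal/mol unchanged, against 13.1 kcal/mol from the calculation, a gap of 2.2 kcal/mol, inside that rule's margin of 2.8 kcal/mol. With the class's median instead, 15.3 kcal/mol less 2.8 kcal/mol makes 12.5 kcal/mol, 0.6 kcal/mol away from the computed 13.1 kcal/mol, inside the class's margin of 0.8 kcal/mol; the nearer estimate is the class's.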